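`C[C:2]1=[CH:9][CH2:5][S:8](=O)(=O)[CH2:1][CH:6]=[C:7]1C`

C5-S8 and C1-S8 are the two bonds that have to be broken in `C[C:2]1=[CH:9][CH2:5][S:8](=O)(=O)[CH2:1][CH:6]=[C:7]1C>>C/[C:2]([CH:9]=[CH2:5])=[C:7](\C)[CH:6]=[CH2:1].O=[S:8]=O`, and the drawing marks none to be made. As drawn, from left to right, this step is a cheletropic loss of sulfur dioxide from a 2,7-dihydrothiepine 1,1-dioxide to a hexa-1,3,5-triene whose middle double bond is cis along the chain. In the triene that forms, the chain runs cis through the middle double bond, so the two other groups on that bond, both of them methyl groups, stand cis to each other; whether the bond is labelled E or Z depends only on the priority ranks of its groups. The reactant `C[C:2]1=[CH:9][CH2:5][S:8](=O)(=O)[CH2:1][CH:6]=[C:7]1C` is a seven-membered ring of six carbon atoms and one sulfur atom. S8 carries two oxygen atoms and stands between the methylene carbons C5 and C1. From C5 the ring runs to C9, which bears one hydrogen and is double-bonded to C2; from C1 it runs to C6, which bears one hydrogen and is double-bonded to C7. C2 and C7 each bear a methyl group, and the single bond C2-C7 links them. The products are the open chain `[CH2:5]=[CH:9]/[C:2](C)=[C:7](/C)[CH:6]=[CH2:1]` and `O=[S:8]=O`, which holds S8 with its two oxygen atoms. C5-C9 rises to a double bond, C6-C1 rises to a double bond and C2-C7 rises to a double bond, while C9-C2 drops to a single bond and C7-C6 drops to a single bond. C5 and C1 are now the methylene ends of the chain. Electronic energies in the gas phase, barriers from the reactant at its lowest located minimum; both levels on geometries from B3LYP-D3(BJ)/def2-SVP. This step's barrier is 23.0 kcal/mol at B3LYP-D3(BJ)/def2-SVP and 28.1 kcal/mol at B3LYP-D3(BJ)/def2-TZVP: it moves by +5.1 kcal/mol. Eight of ten of the 109 steps of its class computed alike show a move between +4.3 kcal/mol and +5.3 kcal/mol, with a median of +4.9 kcal/mol: this step lies inside that span. What carries over to a next step computed alike is the barrier at B3LYP-D3(BJ)/def2-SVP plus the class's median, with an allowance of 0.6 kcal/mol, as an estimate of the barrier at B3LYP-D3(BJ)/def2-TZVP: of the steps counted, eight of ten or more bear that out. With nothing added this step's barrier at B3LYP-D3(BJ)/def2-SVP lies 5.1 kcal/mol from the one at B3LYP-D3(BJ)/def2-TZVP; the class's median brings it to 27.9 kcal/mol, which is 0.2 kcal/mol off: within the allowance. None of the 109 steps counted is this step. This step's barrier is better taken from ωB97M-V/def2-TZVP, which on the same geometries gives 40.3 kcal/mol.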